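`N[C:2](=[CH2:9])[NH:3][NH:1][CH3:7]`

Bonds to keep straight for this step: C7-N1 breaks and C7-C9 forms. That is the whole skeleton change, a methyl group leaving nitrogen and arriving on carbon inside one molecule.

The reactant is `N[C:2](=[CH2:9])[NH:3][NH:1][CH3:7]`. C2 carries an amino group, the terminal methylene C9 through a double bond, and N3; N3 is bonded to N1, and N1 holds the methyl carbon C7. The product is `N/[C:2]([CH2:9][CH3:7])=[NH+:3]/[NH-:1]`. There C7 sits on C9, giving an ethyl chain on C2. As drawn, C2-C9 drops to a single bond and N3-C2 rises to a double bond. The formal charges change too: the reactant is drawn with none, while the product has a plus on N3 and a minus on N1, the nitrogen that gave up its methyl group.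

Note to self on how the numbers were made. The saddle point and the minima on both sides of it were optimised at B3LYP-D3(BJ)/def2-SVP; every other level is a single point on those same structures.

Questions I want answered. How high is the climb for moving a methyl group from N1 to C9? How does the charge-separated product sit against the reactant? And how does each answer depend on the level that is named with it?

Convention for everything below: energies are given in electronic energy at B3LYP-D3(BJ)/def2-SVP in the gas phase, unless something else is named, and a barrier is counted from the minimum at the reactant end of the path.

At the geometry's own level, the calculation finds a barrier of 67.9 kcal/mol in electronic energy above the minimum at the reactant end of the path at B3LYP-D3(BJ)/def2-SVP in the gas phase. For the two ends of the same path it comes to a 12.9 kcal/mol reaction energy in electronic energy between the minima at the two ends of the path at B3LYP-D3(BJ)/def2-SVP in the gas phase.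

Next level in the list. The single points yield a barrier of 74.0 kcal/mol in electronic energy above the minimum at the reactant end of the path at M06-2X/def2-TZVP//B3LYP-D3(BJ)/def2-SVP in the gas phase. As for the shift, set against B3LYP-D3(BJ)/def2-SVP, M06-2X/def2-TZVP//B3LYP-D3(BJ)/def2-SVP raises the barrier, counted from the minimum at the reactant end of the path, by 6.1 kcal/mol, both in electronic energy in the gas phase. The product end comes out with a 15.8 kcal/mol reaction energy in electronic energy between the minima at the two ends of the path at M06-2X/def2-TZVP//B3LYP-D3(BJ)/def2-SVP in the gas phase.

Third level, same structures again. Here the result is a barrier of 73.0 kcal/mol in electronic energy above the minimum at the reactant end of the path at ωB97M-V/def2-TZVP//B3LYP-D3(BJ)/def2-SVP in the gas phase. The reactant and product minima are separated by a 15.8 kcal/mol reaction energy in electronic energy between the minima at the two ends of the path at ωB97M-V/def2-TZVP//B3LYP-D3(BJ)/def2-SVP in the gas phase. For the barrier shift, set against B3LYP-D3(BJ)/def2-SVP, ωB97M-V/def2-TZVP//B3LYP-D3(BJ)/def2-SVP raises the barrier, counted from the minimum at the reactant end of the path, by 5.1 kcal/mol, both in electronic energy in the gas phase.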